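Two bonds have to be made in `Br[C:5]#[N+:3][O-:7].COC(=O)[C:1](NC(C)=O)=[CH2:9]>>COC(=O)[C@@:1]1(NC(C)=O)[O:7][N:3]=[C:5](Br)[CH2:9]1`: C5-C9 and O7-C1. No bond between the reacting atoms is broken outright: every pair joined at the start stays joined in the product.

Which atoms stand at the ends of the two molecules? In the bromonitrile oxide `Br[C:5]#[N+:3][O-:7]` a chain runs from C5, which carries the bromine, through N3 to O7. A triple bond joins C5 and N3, N3 bears a formal positive charge and O7 a formal negative charge. The ends of this chain are C5 and O7. In the alkene `COC(=O)[C:1](NC(C)=O)=[CH2:9]` the double bond joins C1 to the methylene end C9, and C1 also carries the acetamido group and the methyl ester group.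

Which end meets which? O7 goes to C1, the carbon with both substituents, and C5 goes to the methylene end C9.

What becomes of the multiple bonds? C9-C1 drops to a single bond. C5-N3 goes from triple to double. O7-N3 is drawn as a single bond on both sides, and the formal charges on N3 and O7 are absent from the product as drawn.

What does the product look like? The product `COC(=O)[C@@:1]1(NC(C)=O)[O:7][N:3]=[C:5](Br)[CH2:9]1` holds a five-membered ring, read round as C1, O7, N3, C5, C9 and back to C1. The ring takes three atoms from the bromonitrile oxide and two from the alkene. The bromine stays on C5, and C1 is drawn as a stereocentre carrying the acetamido group and the ester group.

What lies between the two sides? At the saddle point the reacting atoms form a ring of five atoms, and the ester carbonyl group is s-trans to the reacting C9-C1 double bond.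

No structure was relaxed in a solvent: each number there rests on single points at the gas-phase geometries and is set against the gas phase; energies are electronic, at B3LYP-D3(BJ)/def2-SVP, the barrier counted from the complex of the two partners; 0.5 kcal/mol or less counts as about the same.

The calculation gives this step a barrier of 8.2 kcal/mol in the gas phase.

In the conductor-like model acetonitrile raises the barrier by 0.3 kcal/mol and toluene raises it by 0.2 kcal/mol: both count as about the same as in the gas phase.

In SMD acetonitrile lowers the barrier by 0.5 kcal/mol and toluene lowers it by 0.4 kcal/mol: both count as about the same as in the gas phase.

For acetonitrile SMD leaves the barrier 0.8 kcal/mol below the conductor-like model's, the larger of the two gaps between the models.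

By charge is meant the IAO charge.

The labelled atoms are C5, N3 and O7 of the bromonitrile oxide and C1 and C9 of the alkene; at them C5-C9 and O7-C1 form, C5-N3 goes from triple to double and C9-C1 drops to a single bond.

Signs aside, the labelled atoms bear 0.16 e less charge at the transition state than at the reactant end of the path.

Take 100 steps computed alike whose labelled atoms bear over 0.10 e less charge, signs aside, at the transition state: acetonitrile in the conductor-like model lowers the barrier in 31 of them, leaves it about the same in 35 and raises it in 34; this step is among the 35 with about the same barrier; in SMD acetonitrile leaves this step's barrier about the same.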